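Bonds to make, straight off `CO[C:9](C)=[C:7]=O.C[C:1]1=[CH:4]C1>>CO[C@@:9]1(C)[C:7](=O)[C@H:4]2C[C@@:1]12C`: C9-C1 and C7-C4. As drawn, from left to right, this step is a [2+2] cycloaddition of a ketene with an alkene to a cyclobutanone.

The ketene is the left-hand molecule. C7 is its central carbon, double-bonded to C9 on one side and to oxygen on the other, and C9 carries a methoxy group and a methyl group. The partner is a cyclopropene: a three-membered ring of C1, C4 and a methylene carbon, with the double bond between C1 and C4. C1 bears a methyl group, and C4 bears one hydrogen. Two bonds form and none breaks. C9-C7 drops to a single bond, and C4-C1 drops to a single bond. The new bonds join C9 to the methyl-bearing C1 and the carbonyl carbon C7 to the hydrogen-bearing C4, which puts the methoxy group and both methyl groups on neighbouring carbons. The product is bicyclic, a four-membered ring of C9, C7, C4 and C1 fused to the three-membered ring through C4-C1. It is drawn with defined stereocentres at C9, C4 and C1.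

All barriers rest on electronic energies from B3LYP-D3(BJ)/def2-SVP; as its zero a barrier has the separated molecules; no structure was relaxed in a solvent model: each such model acts on the gas-phase geometries as they are. For this step a barrier of 8.9 kcal/mol in the gas phase stands beside one of 7.8 kcal/mol in a conductor-like polarizable continuum model of toluene; that makes a shift of -1.1 kcal/mol. Taking the 79 counted steps of the class together, this change of medium moves the barrier by -1.7 kcal/mol in the median; -3.1 kcal/mol to -0.9 kcal/mol covers eight of ten steps; this step, itself counted, lies within that span. Turning to a further step of this class, its barrier in the gas phase less 1.7 kcal/mol stands for the one in the conductor-like model of toluene, plus or minus 1.4 kcal/mol, the span's greatest distance from the median; no error of a continuum model is in that margin, only the spread of the shift; more than half of the median shift is margin here (1.4 kcal/mol of 1.7 kcal/mol): the direction carries to a further step, the size much less so. For the step at hand, 8.9 kcal/mol less 1.7 kcal/mol gives 7.2 kcal/mol; the barrier computed in the conductor-like model of toluene is 7.8 kcal/mol, a distance of 0.6 kcal/mol, inside the margin; the barrier in the gas phase, left as it is, lies 1.1 kcal/mol from the value computed in the conductor-like model of toluene.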